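`[CH:7]#[N+:4][O-:2].CC/[CH:3]=[CH:6]/[N+](=O)[O-]>>CC[C@H:3]1[O:2][N:4]=[CH:7][C@@H:6]1[N+](=O)[O-]`

`[CH:7]#[N+:4][O-:2].CO/[CH:3]=[CH:6]/[N+](=O)[O-]>>CO[C@H:3]1[O:2][N:4]=[CH:7][C@@H:6]1[N+](=O)[O-]`

Taken from left to right as drawn, the one reaction is a 1,3-dipolar cycloaddition of a nitrile oxide to an alkene and so is the other.

The single change between the two structures lies at C3: the ethyl member carries an ethyl group there, the methoxy member a methoxy group. The ethyl group is joined to C3 through its methylene carbon, the methoxy group through its oxygen atom. On the left-hand side of each reaction stand two separate molecules: the nitrile oxide, with the chain C7, N4, O2, and an alkene with C3 and C6 as its double-bonded carbons and a nitro group on C6. On the right-hand side stands one molecule with a five-membered ring, whose atoms run C3, O2, N4, C7, C6. That molecule has two bonds that the left-hand side lacks: C7-C6 forms and O2-C3 forms. No pair of atoms bonded on the left-hand side is left unbonded on the right-hand side. C7-N4, a triple bond on the left-hand side, is a double bond on the right-hand side, and C6-C3 drops to a single bond. The formal charges on N4 and O2 are gone from the right-hand side. The changed group sits on C3 on both sides, directly on an atom whose bonds change. On the right-hand side, C3 is a ring carbon bound to O2 and C6, and the changed group stands on it outside the ring.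

The same structures, those optimised in the gas phase, are used in both media; the reaction energies compared are electronic ones, from the single level B3LYP-D3(BJ)/def2-SVP; either member's reaction energy is a difference between the separate, relaxed molecules of the two sides: right-hand side less left-hand side; lower means further towards the negative; at 1.0 kcal/mol or less apart, two reaction energies are too close to call.

For the reaction energy in the gas phase the calculation returns -41.2 kcal/mol for the ethyl member and -39.8 kcal/mol for the methoxy member; the difference comes to 1.4 kcal/mol, and the lower value belongs to the ethyl member.

The reaction energies in a conductor-like polarizable continuum model of toluene are -40.2 kcal/mol (the ethyl member) and -38.0 kcal/mol (the methoxy member): a difference of 2.2 kcal/mol, and the ethyl member lies lower.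

The methoxy member's reaction energy less the ethyl member's equals the energy of an exchange on paper, in which the methoxy member's reaction runs forwards and the ethyl member's backwards.

Putting the conductor-like model of toluene in place of the gas phase shifts the ethyl member's reaction energy by +1.0 kcal/mol and the methoxy member's by +1.8 kcal/mol; the difference between the two changes by 0.8 kcal/mol, from +1.4 kcal/mol to +2.2 kcal/mol.

For this class the count runs over 865 pairs, which draw on 961 reactions: 0.3 kcal/mol is the median size of a difference's change, 0.4 kcal/mol that of a reaction energy's shift; in eight pairs out of ten the change is 0.7 kcal/mol or less; for the 624 pairs that can be ranked in the gas phase, the ranking in the conductor-like model of toluene is the same in 589, reversed in none and too close to call in 35; that count includes this pair.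

On a further pair from this class, the difference in the gas phase is kept as the estimate in the conductor-like model of toluene, with 0.7 kcal/mol either way covering eight cases out of ten; the lower member stays the lower in 589 of 624 pairs that can be ranked; one reaction energy alone shifts by 0.4 kcal/mol in the median, more than the 0.3 kcal/mol of a difference but short of double; the counts compare one setting with the other and give no verdict on the continuum model.

Carried over unchanged, this pair's difference would be off by 0.8 kcal/mol, outside the 0.7 kcal/mol allowed; the ethyl member stays the lower member, in the gas phase and in the conductor-like model of toluene.

How often such an estimate holds was counted on some computed cases of the class; for further cases it may hold less often.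

With the geometries unchanged, a better level, ωB97M-V/def2-TZVP, gives gas-phase reaction energies of -47.1 kcal/mol for the ethyl member and -47.3 kcal/mol for the methoxy member. By those values the two reaction energies are too close to rank. In toluene, by the same solvent shifts as above, they become -46.1 kcal/mol for the ethyl member and -45.5 kcal/mol for the methoxy member, so there the two reaction energies are too close to rank.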